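`C[C:8](C)=[S+:2][O-:5].C[C:1]#[C:7]c1ccccc1Cl`

Two bonds have to be made, C8-C1 and O5-C7, and none has to be broken outright: C8-S2 drops to a single bond, and C1-C7 goes from triple to double. That is the claim of the drawing, and it deserves checking: `C[C:8](C)=[S+:2][O-:5].C[C:1]#[C:7]c1ccccc1Cl>>C[C:8]1(C)[S:2][O:5][C:7](c2ccccc2Cl)=[C:1]1C`. The step drawn here, read from left to right, is a 1,3-dipolar cycloaddition of a sulfine (a thiocarbonyl oxide) to an alkyne.

Read the partners atom by atom. In the sulfine, C8 carries two methyl groups and is doubly bonded to S2. S2 bears the positive formal charge and holds O5, which bears the negative one. In the alkyne, C1 carries a methyl group, and C7 carries a phenyl ring with a chlorine next to the point of attachment. The product as drawn holds a five-membered ring. Going round it one meets C8, S2, O5, C7 and C1, with the double bond between C7 and C1 and both formal charges gone. So the drawing fixes which atoms meet: C8 meets C1, and O5 meets C7. It fixes nothing else.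

Three things stay open. Where on the path does the transition state lie? How high is it? Do the two new bonds change together or one after the other?

Any claim needs its terms. The level is B3LYP-D3(BJ)/def2-SVP in the gas phase and the energies are given in electronic energy, unless something else is named; a barrier is counted from the complex of the two partners. Bond orders are Wiberg bond orders in the IAO basis and charges are IAO charges.

Where do C8 and C1 stand, and O5 and C7, near the start of the stretch? At 3% of the stretch of the path in which the bonds change the electronic energy at B3LYP-D3(BJ)/def2-SVP in the gas phase is 17.7 kcal/mol above the complex of the two partners, with C8-C1 at 2.61 Å (bond order 0.07), O5-C7 at 2.57 Å (0.05).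

Where, then, does the transition state lie? The transition state lies at 35% of the stretch of the path in which the bonds change. Judged by how far the bond changes have come, the transition state is early.

Which of the two, C8-C1 or O5-C7, has come further there? C8-C1 is further along than O5-C7 at the transition state.

How high is that transition state, at the level of the geometry and at a second one? The calculation gives a barrier of 26.3 kcal/mol in electronic energy above the complex of the two partners at B3LYP-D3(BJ)/def2-SVP in the gas phase. Beside it stands a barrier of 33.2 kcal/mol in electronic energy above the complex of the two partners at ωB97M-V/def2-TZVP//B3LYP-D3(BJ)/def2-SVP in the gas phase.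

One look at the top proves little on its own. Do C8-C1 and O5-C7 change together or one after the other? Along the path C8-C1 changes before O5-C7. How wide is the gap between them? C8-C1 reaches half of its change at 41% of the stretch of the path in which the bonds change, and O5-C7 reaches half of its change at 62% of that stretch. The path runs in one stage.

And what do C8-C1 and O5-C7 look like on the far side of the transition state? At 75% of the stretch of the path in which the bonds change the electronic energy at B3LYP-D3(BJ)/def2-SVP in the gas phase is 1.9 kcal/mol above the complex of the two partners, with C8-C1 at 1.65 Å (bond order 0.89), O5-C7 at 1.85 Å (0.68). Caution, though: the point at 75% of that stretch is not the path's end: its energy stands 44.7 kcal/mol above the minimum at the product end of the path. The step as a whole carries a -42.8 kcal/mol reaction energy in electronic energy between the minima at the two ends of the path at B3LYP-D3(BJ)/def2-SVP in the gas phase. The def2-SVP basis is too small for the bonds of oxidised sulfur. With the geometries unchanged, a better level, ωB97M-V/def2-TZVP, gives this step a reaction energy of -37.1 kcal/mol.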